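The bonds that have to be made, and the multiple bonds that have to give way to them, carry their atom labels in the reaction as drawn: `[CH:6]#[N+:4][O-:1].CN(C)[C:8]#[N:9]>>CN(C)[c:8]1[o:1][n:4][cH:6][n:9]1`. As drawn, from left to right, this step is a 1,3-dipolar cycloaddition of a nitrile oxide to a nitrile. Two bonds form, C6-N9 and O1-C8, and each joins an end of the three-atom unit O1, N4, C6 to an end of the two-atom unit C8, N9. The nitrile oxide `[CH:6]#[N+:4][O-:1]` is a chain of three heavy atoms. C6 carries one hydrogen and no other substituent, and it is drawn with a triple bond to N4. N4 bears a formal positive charge and a single bond to O1, and O1 bears a formal negative charge. The nitrile `CN(C)[C:8]#[N:9]` has no formal charges. Its cyano group is C8 triple-bonded to N9, and C8 stands on the nitrogen of a dimethylamino group, which carries two methyl groups. N9 has no substituent as drawn. The new bond C6-N9 ties the hydrogen-bearing carbon of the nitrile oxide to the cyano nitrogen, and the new bond O1-C8 ties the oxygen to the cyano carbon. C6-N4 and N9-C8, each triple on the left, stand as ring bonds on the right, while N4-O1 is drawn as a single bond on both sides. At the saddle point the reacting atoms form a ring of five atoms. The product `CN(C)[c:8]1[n:9][cH:6][n:4][o:1]1` is an oxadiazole with the formal charges of the nitrile oxide gone: C6 keeps its hydrogen, and C8 bears the dimethylamino group outside the new ring. On geometries from B3LYP-D3(BJ)/def2-SVP throughout: electronic energies in the gas phase, with barriers from the separated molecules. Between B3LYP/def2-SVP and B3LYP-D3(BJ)/def2-SVP this step's barrier moves by -4.2 kcal/mol: from 15.1 kcal/mol to 10.9 kcal/mol. For that change the class's median is -4.9 kcal/mol over 63 steps computed alike; eight of ten lie between -5.7 kcal/mol and -4.2 kcal/mol; this step lies at the upper edge of that span. What to allow for on a next step of this class computed alike: 0.8 kcal/mol around the barrier at B3LYP/def2-SVP with the class's median added, as in eight of ten or more of these steps. For this step too the sum came within the allowance: 10.2 kcal/mol, 0.7 kcal/mol from its barrier at B3LYP-D3(BJ)/def2-SVP; taken as it is, the barrier at B3LYP/def2-SVP misses that at B3LYP-D3(BJ)/def2-SVP by 4.2 kcal/mol; this step is itself among the 63 steps counted.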